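I look at the structures first. The step as drawn is `CC[C:6]1=[CH:2][CH:8]=[CH:5]C1.FC[CH:4]=[O:3]>>CC[C@@:6]12C[C@@H:5]([CH:8]=[CH:2]1)[O:3][C@@H:4]2CF`. C6 carries an ethyl group and is one end of the diene in the five-membered ring. C5 is the other end and carries a hydrogen. C4 is the aldehyde carbon, double-bonded to O3, and a fluoromethyl group stands on it.

Now I commit to the bonds. C6-C4 forms and C5-O3 forms. C2-C8 rises to a double bond. C6-C2, C8-C5 and C4-O3 each drop to a single bond. At the transition state the reacting atoms form a ring of six atoms, and the arrangement is exo.

The step drawn here, read from left to right, is a hetero-Diels-Alder reaction of a diene with a heterodienophile.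

How high should the climb be? The forecaster reasoned that the strong carbon-oxygen pi bond should make the carbonyl a poorer partner than an alkene. It expected a barrier above the all-carbon case. The forecaster reasoned that the fluoromethyl group should make C4 a slightly better acceptor. It reasoned that the quaternary centre forming at C6 should partly offset that gain.

What about the energy of the whole step? The forecaster reasoned that two sigma bonds would replace two pi bonds. It judged that the carbon-oxygen sigma bond gained would be small beside the strong carbonyl pi bond lost. It expected the bicyclic ether to carry a further cost.

Now I need real energies. Here the level is ωB97M-V/def2-TZVP//B3LYP-D3(BJ)/def2-SVP in the gas phase, energies are told in electronic energy and a barrier is measured from the separated molecules, save where something else is named. The saddle point has a barrier that comes to 19.6 kcal/mol above the separated molecules, in electronic energy at ωB97M-V/def2-TZVP//B3LYP-D3(BJ)/def2-SVP in the gas phase. On the height of the climb, the blind forecast of 21.0 kcal/mol for the barrier in electronic energy above the separated molecules at ωB97M-V/def2-TZVP//B3LYP-D3(BJ)/def2-SVP in the gas phase lies 1.4 kcal/mol over the calculated value and counts as a hit.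

I go through the kinds of energy one at a time. Moving to zero-point energy, I write down a barrier that comes to 22.2 kcal/mol above the separated molecules, in electronic energy with zero-point energy at ωB97M-V/def2-TZVP//B3LYP-D3(BJ)/def2-SVP in the gas phase. Enthalpy is the next kind, with a barrier that comes to 21.1 kcal/mol above the separated molecules, in enthalpy at ωB97M-V/def2-TZVP//B3LYP-D3(BJ)/def2-SVP in the gas phase. Free energy comes next, with a barrier that comes to 36.1 kcal/mol above the separated molecules, in free energy (harmonic, 1 atm) at ωB97M-V/def2-TZVP//B3LYP-D3(BJ)/def2-SVP in the gas phase. The treatment of the low modes brings a barrier that comes to 36.0 kcal/mol above the separated molecules, in free energy (low modes after Grimme, 1 atm) at ωB97M-V/def2-TZVP//B3LYP-D3(BJ)/def2-SVP in the gas phase.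

The standard state of a free energy for dissolved molecules is a fixed reference concentration in place of a fixed reference pressure. On that footing I have a barrier that comes to 34.2 kcal/mol above the separated molecules, in free energy (harmonic, 1 M) at ωB97M-V/def2-TZVP//B3LYP-D3(BJ)/def2-SVP in the gas phase. The low-mode treatment there brings a barrier that comes to 34.1 kcal/mol above the separated molecules, in free energy (low modes after Grimme, 1 M) at ωB97M-V/def2-TZVP//B3LYP-D3(BJ)/def2-SVP in the gas phase.

Now I turn to where the step leads. The step has a -14.3 kcal/mol reaction energy between the separate, relaxed molecules of the two sides, in electronic energy at ωB97M-V/def2-TZVP//B3LYP-D3(BJ)/def2-SVP in the gas phase. The blind forecast of -14.0 kcal/mol for the reaction energy in electronic energy between the separate, relaxed molecules of the two sides at ωB97M-V/def2-TZVP//B3LYP-D3(BJ)/def2-SVP in the gas phase lies 0.3 kcal/mol over the calculated value and counts as a hit. The path shows a -9.2 kcal/mol reaction energy between the minima at the two ends of the path, in electronic energy at ωB97M-V/def2-TZVP//B3LYP-D3(BJ)/def2-SVP in the gas phase. I also find a -4.7 kcal/mol reaction energy between the minima at the two ends of the path, in electronic energy at B3LYP-D3(BJ)/def2-SVP in the gas phase.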